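Which bonds change in `C[C:6](=[O:3])[N:2](c1cccnc1)[SiH3:7]>>C/[C:6]([O:3][SiH3:7])=[N:2]\c1cccnc1`, and what barrier does the calculation give for this step? Si7-O3 has to form and Si7-N2 has to break. The step drawn here, read from left to right, is a 1,3-shift of a silyl group from nitrogen to oxygen. The reactant `C[C:6](=[O:3])[N:2]([SiH3:7])c1cccnc1` is an amide whose nitrogen N2 carries no hydrogen. N2 holds three substituents: the acyl carbon C6, the silicon Si7 and a pyridine ring, attached through the ring carbon meta to the ring nitrogen. C6 bears a methyl group, is double-bonded to O3 and single-bonded to N2. O3 is bonded to C6 alone. Si7 bears three hydrogens, and N2 is its one neighbour beyond them. In the product `C/[C:6](=[N:2]\c1cccnc1)[O:3][SiH3:7]`, O3 bears both C6 and Si7, while N2 bears C6 and the pyridine ring. N2-C6 rises to a double bond. C6-O3 drops to a single bond. Geometries from B3LYP-D3(BJ)/def2-SVP; on them electronic energies in the gas phase, barriers from the reactant at its lowest located minimum. 12.0 kcal/mol at B3LYP-D3(BJ)/def2-SVP, 11.4 kcal/mol at B3LYP-D3(BJ)/def2-TZVP: this step's barrier moves by -0.6 kcal/mol between the two. The class's own record, 185 steps computed alike: a median move of -0.5 kcal/mol, eight of ten from -0.9 kcal/mol to -0.2 kcal/mol: this step lies inside that span. What to allow for on a next step of this class computed alike: 0.4 kcal/mol around the barrier at B3LYP-D3(BJ)/def2-SVP with the class's median added, as in eight of ten or more of these steps. Taken as it is, this step's barrier at B3LYP-D3(BJ)/def2-SVP misses the one at B3LYP-D3(BJ)/def2-TZVP by 0.6 kcal/mol; the class's median added gives a sum of 11.5 kcal/mol, 0.1 kcal/mol away: within the allowance. The 185 steps counted include this step.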